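Start with what the drawing gives. In `C[Se@@:9](=[O:5])[CH2:8]/[CH:1]=[CH:7]/c1ccccc1Cl` the selenium atom Se9 carries a methyl group and the oxygen O5, and it is bonded to the methylene carbon C8. C8 is joined to C1, and C1 is double-bonded to C7, which carries the 2-chlorophenyl ring. The whole step, as drawn, is `C[Se@@:9](=[O:5])[CH2:8]/[CH:1]=[CH:7]/c1ccccc1Cl>>C[Se:9][O:5][C@H:7](c1ccccc1Cl)[CH:1]=[CH2:8]`. C7-O5 forms and C8-Se9 breaks. C1-C8 rises to a double bond, C7-C1 drops to a single bond, and Se9-O5 drops to a single bond. At the transition state the reacting atoms O5, Se9, C8, C1 and C7 form a ring of five atoms.

The second member is `C[Se@@:9](=[O:5])[CH2:8]/[CH:1]=[CH:7]/c1ccco1`, with a 2-furyl ring on C7 in place of the 2-chlorophenyl ring. The change sits directly on an atom that gains a bond. The methyl group on selenium and the chain from C8 to C1 stay as they are. What a chemist wants to know is what that swap does to the barrier.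

The forecaster reasoned that some positive character would gather at C7 on the way up. It reasoned that a ring able to push electrons into that position should help. The forecaster judged the 2-furyl ring to be a strong donor. It expected the chlorine to make the 2-chlorophenyl ring a poorer partner. It also thought the ortho chlorine would get in the way of O5 as it reaches C7. The forecaster concluded that the 2-furyl member should have the lower barrier, and it guessed how wide the gap would be.

Barriers are counted from the reactant at its lowest located minimum; unless something else is named they are given in electronic energy, in the gas phase, at ωB97M-V/def2-TZVP//B3LYP-D3(BJ)/def2-SVP. The blind forecast that the 2-furyl member would have the lower barrier does not hold: the barrier in electronic energy above the reactant at its lowest located minimum at ωB97M-V/def2-TZVP//B3LYP-D3(BJ)/def2-SVP in the gas phase for the 2-chlorophenyl member, 17.2 kcal/mol, is lower than that for the 2-furyl member, 19.3 kcal/mol. As for the size of the gap, the blind forecast of 1.5 kcal/mol for the gap by which the 2-furyl member would lie below the other, both barriers taken in electronic energy above the reactant at its lowest located minimum at ωB97M-V/def2-TZVP//B3LYP-D3(BJ)/def2-SVP in the gas phase, came out 3.6 kcal/mol too large. Read from the 2-chlorophenyl ring to the 2-furyl ring on C7, the barrier in electronic energy above the reactant at its lowest located minimum at ωB97M-V/def2-TZVP//B3LYP-D3(BJ)/def2-SVP in the gas phase of the 2-furyl member lies 2.1 kcal/mol above that of the 2-chlorophenyl member.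

Now to the transition states themselves. Charges are IAO charges and bond orders are Wiberg bond orders in the IAO basis, at B3LYP-D3(BJ)/def2-SVP. The ring sits on C7. The new bond at that carbon, C7-O5, is the place to start. The optimised saddle points have C7-O5 at 2.14 Å and C8-Se9 at 2.59 Å at the transition state of the 2-chlorophenyl member, beside C7-O5 at 2.15 Å and C8-Se9 at 2.64 Å at the transition state of the 2-furyl member. The two members are about the same in the C7-O5 distance, the charge on C7, the charge on C8 and the charge on O5, all at the transition state.

The breaking bond across the ring is C8-Se9. C8-Se9 at the transition state of the 2-chlorophenyl member, 2.59 Å, is shorter than that bond at the transition state of the 2-furyl member, 2.64 Å. The selenium centre comes next, with a charge of 0.73 e on Se9 at the transition state of the 2-chlorophenyl member beside a charge of 0.71 e on Se9 at the transition state of the 2-furyl member.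

How evenly do the two bonds change? At the transition state of the 2-chlorophenyl member, C8-Se9 is further along than C7-O5, and at the transition state of the 2-furyl member, C7-O5 is less advanced than C8-Se9. The transition state is central in both members.

At the end of the step, the reaction energy in electronic energy between the separate, relaxed molecules of the two sides at ωB97M-V/def2-TZVP//B3LYP-D3(BJ)/def2-SVP in the gas phase for the 2-furyl member, -9.2 kcal/mol, is higher than that for the 2-chlorophenyl member, -13.1 kcal/mol. Finally, the barrier in electronic energy above the reactant at its lowest located minimum at B3LYP-D3(BJ)/def2-SVP in the gas phase for the 2-chlorophenyl member, 8.1 kcal/mol, is lower than that for the 2-furyl member, 10.8 kcal/mol.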